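`C[C:9]#[N+:8][O-:7].C[N:1]=[CH2:3]`

Five atoms make up the ring in which the bonds change: C9, N8, O7, C3 and N1. Trust none of that ring until the drawing has been read, and the drawing is `C[C:9]#[N+:8][O-:7].C[N:1]=[CH2:3]>>C[C:9]1=[N:8][O:7][CH2:3][N:1]1C`. The step drawn here, read from left to right, is a 1,3-dipolar cycloaddition of a nitrile oxide to an imine.

Read the left side atom by atom. In `C[C:9]#[N+:8][O-:7]` a methyl group stands on C9, C9 is joined to N8 by a triple bond, and N8 is joined to O7 by a single bond; N8 carries the positive formal charge and O7 the negative one. In `C[N:1]=[CH2:3]` N1 carries a methyl group and is joined by a double bond to C3, a methylene end. On the right side the five atoms are closed into one ring: N8 is bonded to C9 and O7, O7 to C3, C3 to N1, and N1 to C9. The formal charges are gone, and both methyl groups stay where they stood. Two bonds form, C9-N1 and O7-C3. The new bond C9-N1 links C9 to the imine nitrogen, and the new bond O7-C3 links the oxygen to the methylene end. N1-C3 drops to a single bond. C9-N8 is drawn triple on the left and double on the right, and N8-O7 is drawn single on both sides.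

That much is drawing. Everything from here on comes from the calculation. Here the level is B3LYP-D3(BJ)/def2-SVP in the gas phase, energies are told in electronic energy and a barrier is measured from the complex of the two partners, save where something else is named. By bond order is meant the Wiberg bond order in the IAO basis, by charge the IAO charge.

Take the pairs C9 with N1 and O7 with C3: how far apart are they at the start of the stretch where the bonds change, and at what energy? 1% into the stretch of the path in which the bonds change, the electronic energy at B3LYP-D3(BJ)/def2-SVP in the gas phase stands at 8.4 kcal/mol above the complex of the two partners; C9-N1 is 2.44 Å long (bond order 0.06), O7-C3 is 2.60 Å long (0.06).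

How high is the saddle point itself? The calculation gives a 15.2 kcal/mol barrier above the complex of the two partners, in electronic energy at B3LYP-D3(BJ)/def2-SVP in the gas phase. Beside it stands a 16.7 kcal/mol barrier above the complex of the two partners, in electronic energy at ωB97M-V/def2-TZVP//B3LYP-D3(BJ)/def2-SVP in the gas phase.

Where on the way does that saddle point lie? 25% of the stretch of the path in which the bonds change lies before the transition state. And how far have the bond changes come there? Judged by how far the bond changes have come at the transition state, 25% on average (under 40% early, over 60% late), the transition state is early; the per cent of the stretch says where it lies on the way, which is another measure.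

Along the path the bonds change in one stage. Do C9-N1 and O7-C3 change together, or one after the other? Along the path C9-N1 changes before O7-C3. What figures stand behind that claim? C9-N1 reaches half of its change at 35% of the stretch of the path in which the bonds change, and O7-C3 reaches half of its change at 59% of that stretch.

One more check, on C9 and O7: what lengths and bond orders do their new bonds show at the far limit of the stretch? 100% into the stretch of the path in which the bonds change, the electronic energy at B3LYP-D3(BJ)/def2-SVP in the gas phase stands at 29.3 kcal/mol below the complex of the two partners; C9-N1 is 1.42 Å long (bond order 1.05), O7-C3 is 1.43 Å long (0.94). The point at 100% of that stretch is not the path's end: its energy stands 4.5 kcal/mol above the minimum at the product end of the path. The step has a reaction energy that comes to -33.8 kcal/mol between the minima at the two ends of the path, in electronic energy at B3LYP-D3(BJ)/def2-SVP in the gas phase.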